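`FC(F)(F)[C:4]([O:8][C@@H:3](c1ccccn1)[CH:5]=[CH2:1])=[NH:2]`

C4 carries the trifluoromethyl group and sits between O8 and N2, with a double bond to N2, and N2 carries a hydrogen. O8 links C4 to C3. C3 holds a hydrogen and a pyridyl ring, attached through the carbon next to the ring nitrogen, and it is also joined to C5. C5 is double-bonded to the terminal methylene carbon C1. So N2 and C1 stand at the two ends of a chain of six atoms: N2, C4, O8, C3, C5, C1.

The step as drawn is `FC(F)(F)[C:4]([O:8][C@@H:3](c1ccccn1)[CH:5]=[CH2:1])=[NH:2]>>FC(F)(F)[C:4](=[O:8])[NH:2][CH2:1]/[CH:5]=[CH:3]/c1ccccn1`.

As drawn, from left to right, this step is a [3,3]-sigmatropic rearrangement of an allylic imidate to an amide (the Overman type).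

Reading the two sides, N2-C1 forms and O8-C3 breaks. C4-O8 rises to a double bond and N2-C4 drops to a single bond. C3-C5 rises to a double bond and C5-C1 drops to a single bond.

The forecaster reasoned that the pyridyl ring would stabilise positive character on C3 as O8-C3 stretched. The forecaster judged O8-C3 to be the weaker of the two bonds, so O8-C3 should change before N2-C1. The path would still run in a single stage. The forecaster argued that swapping a weak carbon-nitrogen double bond for a strong amide carbonyl would release a lot of energy. With so strong a driving force the transition state should be early. The forecaster assumed a barrier like those of related aryl-substituted imidates in gas-phase calculations.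

Now to the calculation. The two bonds to watch are N2-C1 and O8-C3. What follows is electronic energy at B3LYP-D3(BJ)/def2-SVP in the gas phase, with each barrier counted from the minimum at the reactant end of the path, wherever nothing else is named. The transition state computed for this step is a chair. The bond orders are of Wiberg's kind, in the IAO basis.

Take N2-C1 and O8-C3: once 4% of the stretch of the path in which the bonds change lies behind, the electronic energy at B3LYP-D3(BJ)/def2-SVP in the gas phase has come to 16.2 kcal/mol above the minimum at the reactant end of the path; N2-C1 measures 2.72 Å (bond order 0.03), O8-C3 measures 1.55 Å (0.79).

Where does the transition state lie? The transition state comes at 41% of the stretch of the path in which the bonds change.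

How high is it? The calculation shows a barrier that comes to 32.8 kcal/mol above the minimum at the reactant end of the path, in electronic energy at ωB97M-V/def2-TZVP//B3LYP-D3(BJ)/def2-SVP in the gas phase. Beside it stands a barrier that comes to 26.6 kcal/mol above the minimum at the reactant end of the path, in electronic energy at B3LYP-D3(BJ)/def2-SVP in the gas phase. The blind forecast of 25.0 kcal/mol for the barrier in electronic energy above the minimum at the reactant end of the path at B3LYP-D3(BJ)/def2-SVP in the gas phase proved 1.6 kcal/mol too low, which counts as a hit.

How far have the bonds come at that point? The blind forecast that the transition state would be early does not hold: judged by how far the bond changes have come at the transition state, 43% on average (under 40% early, over 60% late), the transition state is central; the per cent of the stretch says where it lies on the way, which is another measure.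

Do the two bonds change together or one after the other? The blind forecast that O8-C3 would change before N2-C1 along the path holds: along the path N2-C1 lags behind O8-C3. O8-C3 reaches half of its change at 31% of the stretch of the path in which the bonds change, and N2-C1 reaches half of its change at 63% of that stretch.

On the form of the path, the blind forecast that the path would run in one stage holds: the path runs in one stage.

Look again at N2-C1 and O8-C3: once 51% of the stretch of the path in which the bonds change lies behind, the electronic energy at B3LYP-D3(BJ)/def2-SVP in the gas phase has come to 25.8 kcal/mol above the minimum at the reactant end of the path; N2-C1 measures 2.24 Å (bond order 0.33), O8-C3 measures 2.15 Å (0.22).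

The point at 51% of that stretch is not the path's end: its energy stands 50.5 kcal/mol above the minimum at the product end of the path. The calculation gives a -24.7 kcal/mol reaction energy between the minima at the two ends of the path, in electronic energy at B3LYP-D3(BJ)/def2-SVP in the gas phase.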